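Which bonds change between the labelled atoms of this reaction, and how high is its barrier? The reaction as drawn, with the groups at its reacting atoms in view, is `O=c1o[cH:4][cH:7][cH:6][cH:5]1.C[C:1](C)=[CH:2]C#N>>C[C:1]1(C)[C@H:5]2C(=O)O[C@H:4]([CH:7]=[CH:6]2)[C@@H:2]1C#N`. As drawn, from left to right, this step is a Diels-Alder reaction of a 2-pyrone with an alkene.

The pyrone is a six-membered ring of five carbon atoms and one oxygen atom, and its carbonyl group belongs to that ring. Its four reacting carbons form the chain C4, C7, C6, C5, and each of them bears one hydrogen. The ends of this chain meet the ester link of the ring: C4 is bonded to the ring oxygen, and C5 is bonded to the carbonyl carbon. C7 and C6 are the inner atoms of the chain. The alkene has two reacting carbons. C1 bears two methyl groups and no hydrogen, while C2 bears one hydrogen and the cyano group.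

Two bonds form. C5-C1 joins the chain end beside the carbonyl carbon to the carbon with the two methyl groups. C4-C2 joins the chain end beside the ring oxygen to the carbon with the cyano group. C1-C2 drops to a single bond. C7-C4 drops to a single bond, C5-C6 drops to a single bond, and C6-C7 rises to a double bond.

The product holds a new six-membered carbon ring, C1, C2, C4, C7, C6, C5, with C6-C7 as its one double bond, and the ester link spans C4 and C5 as a bridge across that ring. C4 and C5 are the bridgeheads, each with its hydrogen. C1 now has four carbon neighbours. The drawing fixes the configuration at C2, C4 and C5.

In this class two molecules meet at the saddle point; level, geometries and harmonic frequencies: B3LYP-D3(BJ)/def2-SVP, gas phase; both barriers count from the separated molecules. The energy that vibrations keep at absolute zero, the zero-point energy, differs between starting point and saddle point: that difference is added. The barrier goes from 18.7 kcal/mol in electronic energy to 20.2 kcal/mol with zero-point energy: by +1.5 kcal/mol. In the 34 reactions counted for this class the median correction is +1.5 kcal/mol, four in five from +1.3 kcal/mol to +1.7 kcal/mol. Adding 1.5 kcal/mol to the electronic barrier of each of these reactions gave the one with zero-point energy to within 0.2 kcal/mol in at least four cases in five: the margin to keep. 18.7 kcal/mol plus 1.5 kcal/mol makes 20.2 kcal/mol; computed: 20.2 kcal/mol; the gap, 0.0 kcal/mol, lies inside the margin.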